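`C[Si](C)(C)C[C:5](=O)[O:2]/[CH:3]=[CH:4]\[CH:1]=[N:6]\C>>C[Si](C)(C)C[C:5](=O)[N:6](C)/[CH:1]=[CH:4]\[CH:3]=[O:2]`

`C/[N:6]=[CH:1]/[CH:4]=[CH:3]\[O:2][C:5](=O)C1CCCC1>>C[N:6](/[CH:1]=[CH:4]\[CH:3]=[O:2])[C:5](=O)C1CCCC1`

The pair shown is made of two reactions of a single class: each time, from left to right as drawn, a 1,5-shift of an acyl group from oxygen to nitrogen.

The single change between the two structures is the group on C5: a (trimethylsilyl)methyl group in the (trimethylsilyl)methyl member, a cyclopentyl group in the cyclopentyl member. On the left-hand side of each reaction stands an ester: the carbonyl carbon C5 is bonded to O2, and from O2 a chain runs through C3, C4 and C1 to an imine nitrogen, N6, which carries a methyl group. On the right-hand side stands an amide, with C5 bonded to N6, and the chain from N6 through C1 and C4 ends at C3 in an aldehyde. For both members the new bond is N6-C5, and O2-C5 is lost. C1-C4 rises to a double bond, and so does C3-O2; N6-C1 drops to a single bond, and so does C4-C3. On both sides of each reaction the varied group is bonded directly to C5, an atom whose bonds change. In the (trimethylsilyl)methyl member the attached atom is a methylene carbon, with silicon two bonds from C5. The cyclopentyl group is a ring of five carbon atoms, attached through one of them.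

Structures are not part of the comparison: reactants and products are those of B3LYP-D3(BJ)/def2-SVP, and so are the harmonic frequencies; the level B3LYP-D3(BJ)/def2-SVP and the gas phase are common to the four reaction energies; which member has the lower, that is the more negative, reaction energy is said only for differences above 1.0 kcal/mol; right-hand side less left-hand side, taken between the reactant and the product, each at its lowest located minimum: that is either member's reaction energy; the conditions behind a free energy are an ideal gas at 1 atm for each molecule, and 298.15 K.

The reaction energies in electronic energy are -6.1 kcal/mol (the (trimethylsilyl)methyl member) and -7.8 kcal/mol (the cyclopentyl member), so that the cyclopentyl member lies 1.7 kcal/mol lower.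

The (trimethylsilyl)methyl member's reaction energy in free energy amounts to -4.3 kcal/mol, the cyclopentyl member's to -6.1 kcal/mol: the cyclopentyl member is lower in reaction energy by 1.8 kcal/mol.

On paper, the cyclopentyl member's reaction forwards and the (trimethylsilyl)methyl member's backwards add up to an exchange, whose energy is the cyclopentyl member's reaction energy less the (trimethylsilyl)methyl member's.

On going from electronic energy to free energy the reaction energy of the (trimethylsilyl)methyl member shifts by +1.8 kcal/mol, the one of the cyclopentyl member by +1.7 kcal/mol; the difference reads -1.7 kcal/mol in electronic energy and -1.8 kcal/mol in free energy and so changes by 0.1 kcal/mol.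

For 169 counted pairs from 148 reactions of the class, 0.6 kcal/mol is the median size of a difference's change, 1.5 kcal/mol that of a reaction energy's shift; in eight pairs out of ten the change is 1.1 kcal/mol or less; ranking is possible in electronic energy for 108 pairs: in free energy the ranking comes out the same in 98, opposite in none, too close to call in 10; this pair is one of the pairs counted for the class.

Looking ahead to the next pair of this class, estimate the difference in free energy by the one in electronic energy; eight times out of ten the two lie within 1.1 kcal/mol; the ranking is kept in 98 of 108 ranked pairs; single reaction energies are shifted at least twice as much, 1.5 kcal/mol against 0.6 kcal/mol in the median; the counts compare one setting with the other and give no verdict on the harmonic treatment.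

In this pair the difference changes by 0.1 kcal/mol, within the rule's 1.1 kcal/mol; the ranking is the same both times: the cyclopentyl member lies lower in electronic energy and in free energy.

How often such an estimate holds was counted on some computed cases of the class; for further cases it may hold less often.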